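As drawn, the step runs `[BH3-:1][NH3+:5].C/[N:7]=[CH:9]/c1cccc(C#N)c1>>[BH2:1][NH2:5].C[NH:7][CH2:9]c1cccc(C#N)c1`. On the left, B1 carries three hydrogens, one of them H1, and a formal negative charge. N5, bonded to B1, also carries three hydrogens, one of them H5, and a formal positive charge. Hydrogens and the B1-N5 bond are all that these two atoms have, so this partner holds no carbon at all. In the other partner, N7 bears a methyl group and is double-bonded to C9. C9 bears one hydrogen and a benzene ring. That ring has a cyano group at the position meta to C9, so the cyano group sits on neither reacting atom, and the ring carbon that it occupies is not bonded to the ring carbon attached to C9.

The step drawn here, read from left to right, is a transfer of two hydrogens from an amine borane to an imine.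

Each of the two hydrogens is named for the atom on which it starts. H1 starts on boron and ends on C9, while H5 starts on nitrogen and ends on N7. Boron's hydrogen therefore goes to the carbon of the imine, and nitrogen's hydrogen goes to the nitrogen of the imine. Two bonds form, H5-N7 and H1-C9. Two bonds break, H5-N5 and B1-H1. C9-N7 drops to a single bond. All of this belongs to the one step drawn here, and each of the two hydrogens crosses from one molecule to the other.

On the right, B1 and N5 are still joined, each with two hydrogens left, and the formal charges of the left side are gone. C9 is now a methylene carbon between N7 and the benzene ring, with the former H1 beside its original hydrogen. N7 now bears the methyl group, the former H5 and C9, which makes the second product a secondary amine. The methyl group, the benzene ring and the cyano group come through the step with their bonds as drawn on the left. The four bonds to H1 and H5 are the ones to watch along the path between the two ends.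

How far a bond has come means the share that it has made of its change in Wiberg bond order between the path's two ends; energies are electronic, at B3LYP-D3(BJ)/def2-SVP, in the gas phase, counted from the complex of the two partners.

This step's barrier is 18.4 kcal/mol and its reaction energy -19.1 kcal/mol.

At the saddle point H5-N7 measures 1.29 Å (bond order 0.45), H1-C9 measures 1.61 Å (bond order 0.28), H5-N5 measures 1.29 Å (bond order 0.46) and B1-H1 measures 1.34 Å (bond order 0.63).

The 36 steps of its class, computed alike, have a median of 38% for how far the four forming and breaking bonds have come at the saddle point, and eight of ten lie between 36% and 41%; here it is 39% on the mean: this step lies inside that span.

Of these steps the half with a reaction energy of -19.1 kcal/mol or under has its saddle points at a median of 38%, the other half at 38%: in this class the two halves do not part clearly; this step is of the more downhill half.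

Taken class by class, 87 classes computed alike: the classes' saddle points lie at a median of 27% in the third with the most downhill median reaction energies (-107.9 kcal/mol to -31.5 kcal/mol), 39% in the middle third, 51% in the third at the uphill end (-9.5 kcal/mol to +39.7 kcal/mol); this step's class, at -19.1 kcal/mol, belongs to the middle third; for related steps textbooks know this direction, the more downhill the earlier the saddle point, as the Hammond postulate.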